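Begin with the drawing, the one thing here that needs no trust: `C1C[N+:4]([O-:1])=[CH:9]C1.C/[CH:5]=[N:2]/C>>C[C@H:5]1[C@@H:9]2CCC[N:4]2[O:1][N:2]1C`. On the left stands a ring of five atoms: N4, C9 and three methylene groups. N4 carries the positive charge and has O1 on it, and O1 carries the negative charge. N4 is double-bonded to C9, and C9 bears one hydrogen and a ring methylene group, while the third neighbour of N4 is another ring methylene group. The partner is an open chain. C5 bears a methyl group and one hydrogen and is double-bonded to N2, and N2 bears a methyl group. On the right, C9 is joined to C5 and O1 to N2, so a second ring of five atoms closes, made up of C5, C9, N4, O1 and N2, and it shares the C9-N4 bond with the old ring. Two bonds form, C9-C5 and O1-N2. C9-N4 drops to a single bond, and C5-N2 drops to a single bond as well.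

The step drawn here, read from left to right, is a 1,3-dipolar cycloaddition of a nitrone to an imine. This way round is computed here as a rival to the other one; whether partners of these two kinds take it in an experiment is not said here.

The transition state followed below is the exo one. The drawing stops at the two ends, and a sceptic asks for the atoms in between. Two conventions come in here. The level is B3LYP-D3(BJ)/def2-SVP in the gas phase and the energies are given in electronic energy, unless something else is named; a barrier is counted from the complex of the two partners. By bond order is meant the Wiberg bond order in the IAO basis.

Take C9 and C5, then O1 and N2: how far apart do they stand on the climb, and what bond order does each pair have? At 51% of the stretch of the path in which the bonds change the electronic energy at B3LYP-D3(BJ)/def2-SVP in the gas phase is 31.2 kcal/mol above the complex of the two partners, with C9-C5 at 1.90 Å (bond order 0.53), O1-N2 at 2.18 Å (0.32).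

What of the transition state itself: where does it lie? The transition state lies at 54% of the stretch of the path in which the bonds change. And how far have C9-C5 and O1-N2 come there, judged by their bond orders? The two forming bonds have made 51% of their change in bond order at the transition state, on average: by that measure (under 40% early, over 60% late) it is central; where it lies on the way, in per cent of the stretch, is another measure. How high is that transition state? The calculation gives a barrier of 31.4 kcal/mol in electronic energy above the complex of the two partners at B3LYP-D3(BJ)/def2-SVP in the gas phase. Beside it stands a barrier of 35.1 kcal/mol in electronic energy above the complex of the two partners at ωB97M-V/def2-TZVP//B3LYP-D3(BJ)/def2-SVP in the gas phase.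

Now the doubt that the drawing leaves open: do C9-C5 and O1-N2 change together, or one after the other? Along the path O1-N2 lags behind C9-C5. In figures, C9-C5 is half changed at 48% of the stretch of the path in which the bonds change, and O1-N2 is half changed at 64% of that stretch. Along the path the bonds change in one stage.

One more check, past the transition state: what do C9-C5 and O1-N2 look like there? At 73% of the stretch of the path in which the bonds change the electronic energy at B3LYP-D3(BJ)/def2-SVP in the gas phase is 28.2 kcal/mol above the complex of the two partners, with C9-C5 at 1.66 Å (bond order 0.82), O1-N2 at 1.94 Å (0.56). At 73% of that stretch the path is not yet at its end: the energy there lies 11.3 kcal/mol above the minimum at the product end of the path. The computed step has a reaction energy in electronic energy between the minima at the two ends of the path at B3LYP-D3(BJ)/def2-SVP in the gas phase that comes to 16.9 kcal/mol.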